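I start from the drawing: `[cH:8]1[cH:3][cH:10][n:1][n:11][cH:5]1.C/[CH:9]=[CH:4]/Sc1ccccc1>>C[C@@H:9]1[C@H:10]2[CH:3]=[CH:8][C@H:5]([N:11]=[N:1]2)[C@H:4]1Sc1ccccc1`.

The forecaster thought the ring would have to surrender its aromatic character on the way to the adduct. I hold that thought and read the structures myself.

The step drawn here, read from left to right, is a Diels-Alder reaction of an azine with an alkene.

Partner A is `[cH:8]1[cH:3][cH:10][n:1][n:11][cH:5]1`, which bears N1, C3, C5, C8, C10 and N11, and partner B is `C/[CH:9]=[CH:4]/Sc1ccccc1`, which bears C4 and C9.

I go through the atoms. C10 and C5 stand opposite each other in the ring. Each of them is bonded to a nitrogen, C10 to N1 and C5 to N11. C3 and C8 make up the other side of the ring. In the alkene, C9 carries the methyl group and C4 carries the sulfur. Two bonds form, C10-C9 and C5-C4. C9-C4 drops to a single bond. C10-N1, N11-C5, C3-C10 and C8-C5 each drop to a single bond as well. N1-N11 rises to a double bond, and C8-C3 rises to a double bond too. That is the bookkeeping, and I commit to it.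

Now the forecaster's line of thought. The forecaster reasoned that the sulfur lone pair would feed electron density into the double bond and make C9 the nucleophilic end. The forecaster thought the methyl group should add a little more push there, which is probably mistaken, as a methyl on C9 pushes π density towards C4. The forecaster judged C10 and C5 to be alike as electrophilic carbons next to nitrogen, so it thought the ring would do little to tell them apart. The alkene should therefore decide the matter. C10-C9 should be clearly shorter than C5-C4 at the transition state. The forecaster argued that the lost aromatic character and an only moderately activated alkene would both weigh on the barrier. The forming bonds should be stretched beyond their product values yet stay inside van der Waals contact. The forecaster concluded that the transition state would be central.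

I leave the forecast there and go to the calculation, one item at a time. Lengths come first for me. The path closes with C10-C9 at 1.57 Å at the product end of the path and C5-C4 at 1.56 Å.

I step back to the saddle point. The optimised structure has C10-C9 at 2.04 Å at the transition state. The forecast of 2.15 Å for C10-C9 was 0.11 Å too long, which counts as a hit. The other forming bond stands at the same point with C5-C4 at 2.17 Å. The forecast of 2.55 Å for C5-C4 was 0.38 Å too long.

Next I need a measure of bonding: bond orders are Wiberg bond orders in the IAO basis and charges are IAO charges, at B3LYP-D3(BJ)/def2-SVP. I take the forming bonds at the saddle point, which has a C10-C9 bond order of 0.48 at the transition state and a C5-C4 bond order of 0.40. The old alkene bond shows a C9-C4 bond order of 1.37. In the ring I read an N1-N11 bond order of 1.67 and a C8-C3 bond order of 1.64. Now I ask how far the new bonds have come. C10-C9 has made 51% of its change in bond order, and C5-C4 has made 42% of its change in bond order. On average the two forming bonds stand at 46% of their change in bond order. The blind forecast that the transition state would be central holds: the transition state is central.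

Energies remain, and I fix what they mean: unless something else is named, an energy here is an electronic energy at ωB97M-V/def2-TZVP on geometries from B3LYP-D3(BJ)/def2-SVP in the gas phase, and a barrier is counted from the complex of the two partners. I begin with the two ends of the path, which give a reaction energy in electronic energy between the minima at the two ends of the path at ωB97M-V/def2-TZVP//B3LYP-D3(BJ)/def2-SVP in the gas phase that comes to -4.6 kcal/mol.

What does the climb cost each partner? The 28.3 kcal/mol of electronic energy to distort partner A, the 19.2 kcal/mol of electronic energy to distort partner B and the electronic interaction energy of -24.1 kcal/mol between them add up to the barrier of 23.4 kcal/mol in electronic energy above the separated molecules at B3LYP-D3(BJ)/def2-SVP in the gas phase. I turn to the climb from the complex, and the calculation gives a 33.5 kcal/mol barrier in electronic energy above the complex of the two partners at ωB97M-V/def2-TZVP//B3LYP-D3(BJ)/def2-SVP in the gas phase. The blind forecast of 29.0 kcal/mol for the barrier in electronic energy above the complex of the two partners at ωB97M-V/def2-TZVP//B3LYP-D3(BJ)/def2-SVP in the gas phase was 4.5 kcal/mol too low.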